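What could the forecaster see, and what was hidden? It had the two drawn structures, `[H]/N=[CH:7]\[N:6](O)/[C:5](N)=[CH:8]\O` and `[H]/N=C\C(O)/C(N)=N/O`, together with the bonds that change. No energy and no geometry from the calculation lay before it.

The drawing alone says this. C7 sits on N6 in the reactant and on C8 in the product. C8-C7 forms and N6-C7 breaks. N6-C5 rises to a double bond, and C5-C8 drops to a single bond. The reacting atoms C7, N6, C5 and C8 close a ring of four atoms at the transition state.

How did the reasoning go from there? The forecaster reasoned that a shift of a carbon across three atoms is electronically unfavourable. It thought that the hydroxy group on N6 and the amino group on C5 would let the fragment left behind carry negative character. The imine nitrogen was expected to steady positive character at C7, and the enol hydroxy group was mistakenly expected to make C8 a better nucleophile, though its π donation in fact favours the far carbon, C5. The forecaster pictured a polar transition state, and it reasoned that the gas phase would reward charge separation only in part. From that picture both partial bonds should be stretched, and the forming carbon-carbon bond should be the longer of the two. The forecaster assumed that the product would differ only moderately in energy from the reactant, and it concluded that the transition state would be central.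

What has to be known first is the geometry at the saddle point. For the new bond the optimised structure has C8-C7 at 1.98 Å at the transition state, and the forecast of 2.10 Å for C8-C7 came out 0.12 Å too long, which counts as a hit. What of the bond to nitrogen? It starts with N6-C7 at 1.39 Å at the reactant end of the path, and the saddle point shows N6-C7 at 1.48 Å at the transition state. On this distance, the forecast of 2.00 Å for N6-C7 came out 0.52 Å too long.

How high is the climb? A convention is needed here: energies are given in electronic energy at ωB97M-V/def2-TZVP//B3LYP-D3(BJ)/def2-SVP in the gas phase, unless something else is named, and a barrier is counted from the minimum at the reactant end of the path. The calculation finds a barrier of 40.6 kcal/mol in electronic energy above the minimum at the reactant end of the path at ωB97M-V/def2-TZVP//B3LYP-D3(BJ)/def2-SVP in the gas phase. The blind forecast of 38.0 kcal/mol for the barrier in electronic energy above the minimum at the reactant end of the path at ωB97M-V/def2-TZVP//B3LYP-D3(BJ)/def2-SVP in the gas phase came out 2.6 kcal/mol too low.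

How far have the two bonds come at that point? Lengths alone do not say, and a definition is needed: charges are IAO charges and bond orders are Wiberg bond orders in the IAO basis, at B3LYP-D3(BJ)/def2-SVP. By that count C8-C7 has covered 50% of the way to its product bond order at the transition state, while N6-C7 has covered 21% of the way to its product bond order. Over both, the two forming and breaking bonds have made 36% of their change in bond order on average. Regarding the place of the saddle point on the path, the blind forecast that the transition state would be central does not hold: the transition state is early.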